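`C[C:1](=O)[O:9]N[C:7](N)=[O:5]`

Start with the bonds to be made and broken, C7-O9, C1-O5 and C1-O9, and read them off `C[C:1](=O)[O:9]N[C:7](N)=[O:5]>>C[C:1](=O)[O:5][C:7]1(N)N[O:9]1`. The bonds that change in this step: two carbon-oxygen bonds form, a carbon-oxygen bond breaks and a carbon-oxygen double bond becomes a single bond; the members of its class, steps that start from one molecule, drawn from two public data sets and recomputed here, share this pattern. In the steps of one class the same bonds change and the same ones share an atom; the members have at most 10 non-hydrogen atoms. What do you have in the reactant? It is a urea: C7 carries an amino group, the double-bonded O5 and a nitrogen with one hydrogen. That nitrogen bears O9, and O9 is the ester oxygen of an acetyl group, bonded to C1. C1 carries a methyl group and its own double-bonded oxygen. What has to happen at these atoms? C1-O9 breaks, and the acetyl group passes from O9 to O5 as C1-O5 forms. C7-O5 drops to a single bond, and C7-O9 forms. At the saddle point the reacting atoms C1, O9, C7 and O5 form a ring of four atoms. And what is new in the product? You find a ring of three atoms, made of C7, O9 and the nitrogen between them. C7 now bears four single bonds: two in that ring, one to the amino group and one to O5. O5 is now the ester oxygen of the acetyl group, and both bonds of O9 lie in the ring. Both barriers are electronic energies in the gas phase, counted from the minimum at the reactant end of the path, on geometries from B3LYP-D3(BJ)/def2-SVP. -1.0 kcal/mol: by so much this step's barrier moves from B3LYP/def2-SVP, 64.0 kcal/mol, to B3LYP-D3(BJ)/def2-SVP, 63.0 kcal/mol. For that change the class's median is -0.2 kcal/mol over 72 steps computed alike; eight of ten lie between -0.8 kcal/mol and +0.4 kcal/mol; this step lies under the lower end of that span. A small median move, -0.2 kcal/mol: the allowance is what to mind; for a next step computed alike expect the barrier at B3LYP-D3(BJ)/def2-SVP within 0.6 kcal/mol of its barrier at B3LYP/def2-SVP plus the class's median: it held in eight of ten or more of these steps. If nothing is added, this step's barrier at B3LYP/def2-SVP is 1.0 kcal/mol off the one at B3LYP-D3(BJ)/def2-SVP; once the median is added the distance is 0.8 kcal/mol (the sum: 63.8 kcal/mol): outside the allowance. The 72 steps counted include this step.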